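`c1cncc([C:9]([CH:8]=[C:6]=[O:10])=[O:7])c1.[CH2:4]=[O:5]>>c1cncc([C:9]2=[CH:8][C:6](=[O:10])[O:5][CH2:4][O:7]2)c1`

`c1cncc([C:9]([CH:8]=[C:6]=[O:10])=[O:7])c1.FC(F)(F)[CH:4]=[O:5]>>FC(F)(F)[C@@H:4]1[O:7][C:9](c2cccnc2)=[CH:8][C:6](=[O:10])[O:5]1`

Taken from left to right as drawn, the one reaction is a [4+2] cycloaddition of an alpha-oxoketene with a carbonyl compound to a 1,3-dioxin-4-one and so is the other.

One swap separates the two: on C4, the hydrogen member carries a hydrogen where the trifluoromethyl member carries a trifluoromethyl group. Left-hand side first. Both members start from one and the same alpha-oxoketene, `[O:10]=[C:6]=[CH:8][C:9](=[O:7])c1cccnc1`: a pyridine ring on C9, the carbonyl oxygen O7 on C9, then C8, then the ketene carbon C6 with its oxygen O10. The partner has a carbon-oxygen double bond, C4-O5: it is formaldehyde, `C=O`, in the hydrogen member and trifluoroacetaldehyde, `O=CC(F)(F)F`, in the trifluoromethyl member.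

Right-hand side: one molecule per member, `[O:10]=[C:6]1[CH:8]=[C:9](c2cccnc2)[O:7][CH2:4][O:5]1` for the hydrogen member and `[O:10]=[C:6]1[CH:8]=[C:9](c2cccnc2)[O:7][C@@H:4](C(F)(F)F)[O:5]1` for the trifluoromethyl member. Each product holds a six-membered ring. Going round it: C9, C8, C6, O5, C4, O7.

New bonds, same for both members: O7-C4 forms and C6-O5 forms. No link between two atoms is gone outright. Instead, O7-C9, C8-C6 and C4-O5 each drops to a single bond, and C9-C8 rises to a double bond.

Where the changed group sits: directly on C4, an atom whose bonds change, on both sides. On the left, C4 is the partner's carbonyl carbon. On the right, it is the ring carbon bonded to both O5 and O7. In the trifluoromethyl member's product, C4 is drawn as a stereocentre; in the hydrogen member's product, it carries two hydrogens.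

Lower means more negative or less positive, and a lower member is named only where the two differ by more than 1.0 kcal/mol; reactants and products keep the structures optimised at B3LYP-D3(BJ)/def2-SVP, at whichever level their energy is computed; what is compared throughout is the electronic reaction energy in the gas phase; one definition serves both members: right-hand side less left-hand side, taken between the separate, relaxed molecules of the two sides.

The hydrogen member has a reaction energy of -37.3 kcal/mol at M06-2X/def2-TZVP, the trifluoromethyl member one of -36.0 kcal/mol, so that the hydrogen member lies 1.3 kcal/mol lower.

Taken at ωB97M-V/def2-TZVP, the reaction energy is -34.5 kcal/mol in the hydrogen member's case and -33.5 kcal/mol in the trifluoromethyl member's; neither is named as the lower, since 1.0 kcal/mol is too close to call.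

The difference, the trifluoromethyl member's reaction energy less the hydrogen member's, is itself a reaction energy: that of a formal exchange, the trifluoromethyl member's reaction run forwards and the hydrogen member's run backwards.

Putting ωB97M-V/def2-TZVP in place of M06-2X/def2-TZVP shifts the hydrogen member's reaction energy by +2.8 kcal/mol and the trifluoromethyl member's by +2.5 kcal/mol; the difference reads +1.3 kcal/mol at M06-2X/def2-TZVP and +1.0 kcal/mol at ωB97M-V/def2-TZVP and so changes by 0.3 kcal/mol.

For 824 pairs from 468 reactions of the class, the median shift of a reaction energy is 1.9 kcal/mol in size, the median change of a difference 0.3 kcal/mol; eight in ten differences change by 0.5 kcal/mol or less; ranking is possible at M06-2X/def2-TZVP for 567 pairs: at ωB97M-V/def2-TZVP the ranking comes out the same in 527, opposite in none, too close to call in 40; this pair was itself counted.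

Given a further pair from this class, the difference at ωB97M-V/def2-TZVP can be put equal to the one at M06-2X/def2-TZVP, a rule that is off by 0.5 kcal/mol or less eight times out of ten; the ranking is kept in 527 of 567 ranked pairs; for a single reaction energy the median shift is 1.9 kcal/mol, two times the difference's 0.3 kcal/mol or more; what is measured is the change of level, not the error of either level.

The rule, applied to this pair, misses by 0.3 kcal/mol, within the 0.5 kcal/mol allowed; and a ranking is possible at M06-2X/def2-TZVP (the hydrogen member lower) but not at ωB97M-V/def2-TZVP.

How often such an estimate holds was counted on some computed cases of the class; for further cases it may hold less often.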